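I start by reading what sits on the reacting atoms in `CN(C)C(=O)[CH:8]=[N+:1]=[N-:3].C[C:5]#[C:4]CO>>CN(C)C(=O)[C@@H:8]1[N:1]=[N:3][C:5](C)=[C:4]1CO`. C8 carries one hydrogen and the dimethylamide group. C8 is bonded to N1, and N3 is the end atom of the diazo group. On the alkyne, C4 carries the hydroxymethyl group and C5 carries the methyl group. I fix the new bonds now: C8-C4 forms and N3-C5 forms. C8-N1 drops to a single bond. The product ring holds five atoms: C8, N1, N3, C5 and C4.

The step drawn here, read from left to right, is a 1,3-dipolar cycloaddition of a diazo compound to an alkyne.

Next I set down what a forecaster expected from the structures alone. The forecaster reasoned that the amide group would pull electron density from C8. The forecaster expected neither the methyl nor the hydroxymethyl group to activate the alkyne. The forecaster concluded that the barrier would be typical for an amide-bearing diazo compound and an unactivated internal alkyne. The forecaster reasoned that one alkyne pi bond and the weak bonding of the diazo group would be traded for two new ring bonds. The forecaster thought that the amide would lose its conjugation as C8 became tetrahedral. The forecaster concluded that the reaction should still run strongly downhill.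

Now I need an energy. Here the level is ωB97M-V/def2-TZVP//B3LYP-D3(BJ)/def2-SVP in the gas phase, energies are told in electronic energy and a barrier is measured from the separated molecules, save where something else is named. The calculation arrives at a barrier of 17.4 kcal/mol in electronic energy above the separated molecules at ωB97M-V/def2-TZVP//B3LYP-D3(BJ)/def2-SVP in the gas phase. The blind forecast of 20.0 kcal/mol for the barrier in electronic energy above the separated molecules at ωB97M-V/def2-TZVP//B3LYP-D3(BJ)/def2-SVP in the gas phase turned out 2.6 kcal/mol too high.

I go through the kinds of energy one at a time. With zero-point energy I reach a barrier of 19.3 kcal/mol in electronic energy with zero-point energy above the separated molecules at ωB97M-V/def2-TZVP//B3LYP-D3(BJ)/def2-SVP in the gas phase. Enthalpy comes next, with a barrier of 18.3 kcal/mol in enthalpy above the separated molecules at ωB97M-V/def2-TZVP//B3LYP-D3(BJ)/def2-SVP in the gas phase.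

The next quantity is the one on which a rate constant depends: the gap between the transition state and the starting molecules with all thermal motion counted in.

I take the harmonic treatment and get a barrier of 33.8 kcal/mol in free energy (harmonic, 1 atm) above the separated molecules at ωB97M-V/def2-TZVP//B3LYP-D3(BJ)/def2-SVP in the gas phase. Treating the low modes after Grimme, I get a barrier of 33.9 kcal/mol in free energy (low modes after Grimme, 1 atm) above the separated molecules at ωB97M-V/def2-TZVP//B3LYP-D3(BJ)/def2-SVP in the gas phase. I change the standard state and return to the harmonic treatment, which brings a barrier of 31.9 kcal/mol in free energy (harmonic, 1 M) above the separated molecules at ωB97M-V/def2-TZVP//B3LYP-D3(BJ)/def2-SVP in the gas phase. The Grimme treatment at that standard state comes to a barrier of 32.0 kcal/mol in free energy (low modes after Grimme, 1 M) above the separated molecules at ωB97M-V/def2-TZVP//B3LYP-D3(BJ)/def2-SVP in the gas phase.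

Now I follow the step to its end. The path ends in a -45.5 kcal/mol reaction energy in electronic energy between the minima at the two ends of the path at ωB97M-V/def2-TZVP//B3LYP-D3(BJ)/def2-SVP in the gas phase. It also shows a -40.3 kcal/mol reaction energy in electronic energy between the minima at the two ends of the path at B3LYP-D3(BJ)/def2-SVP in the gas phase. I close on a -55.1 kcal/mol reaction energy in electronic energy between the separate, relaxed molecules of the two sides at ωB97M-V/def2-TZVP//B3LYP-D3(BJ)/def2-SVP in the gas phase. The blind forecast of -42.0 kcal/mol for the reaction energy in electronic energy between the separate, relaxed molecules of the two sides at ωB97M-V/def2-TZVP//B3LYP-D3(BJ)/def2-SVP in the gas phase turned out 13.1 kcal/mol too high.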